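`CC[C@:7]1(C)[CH2:5][CH:3]=[N:1]1>>CC/[C:7](C)=[N:1]\[CH:3]=[CH2:5]`

`Cc1ccc([C@@:7]2(C)[CH2:5][CH:3]=[N:1]2)cc1>>Cc1ccc(/[C:7](C)=[N:1]\[CH:3]=[CH2:5])cc1`

The two reactions shown share their class: either one, taken from left to right as drawn, is a four-electron ring opening of a 1-azetine.

The single change between the two structures is the group on C7: the ethyl member carries an ethyl group there, and the 4-methylphenyl member carries a 4-methylphenyl group, joined through a carbon of its benzene ring. The left-hand side of each reaction is a four-membered ring. Its ring atoms are N1, C3, C5 and C7, with a double bond between N1 and C3. The right-hand side of each reaction is an open chain, in which N1 links C7 to the two-carbon unit of C3 and C5. The bond changes are the same in both members. C5-C7 breaks, and the ring opens. C5-C3 rises to a double bond. N1-C7 rises to a double bond. C3-N1 drops to a single bond. The varied group sits directly on C7, an atom whose bonds change, on both sides of the reaction. On the left-hand side, that atom is the ring carbon joined to N1 and C5. On the right-hand side, it is the carbon of the new double bond to N1.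

The four reaction energies are electronic energies, computed at B3LYP-D3(BJ)/def2-SVP; structures are not part of the comparison: reactants and products are the gas-phase ones in both media; one definition serves both members: right-hand side less left-hand side, taken between the reactant and the product, each at its lowest located minimum; a difference of 1.0 kcal/mol or less is too close to call; above that, the lower reaction energy is the more negative or less positive one.

The ethyl member has a reaction energy of -8.9 kcal/mol in the gas phase, the 4-methylphenyl member one of -10.2 kcal/mol: the 4-methylphenyl member is lower in reaction energy by 1.3 kcal/mol.

In a conductor-like polarizable continuum model of toluene, -9.1 kcal/mol is computed as the reaction energy of the ethyl member, -10.1 kcal/mol as that of the 4-methylphenyl member; with a difference of 1.0 kcal/mol no lower member is named.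

On paper, the 4-methylphenyl member's reaction forwards and the ethyl member's backwards add up to an exchange, whose energy is the 4-methylphenyl member's reaction energy less the ethyl member's.

The shifts from the gas phase to the conductor-like model of toluene are -0.2 kcal/mol (the ethyl member) and +0.1 kcal/mol (the 4-methylphenyl member); the difference was -1.3 kcal/mol and becomes -1.0 kcal/mol: a change of 0.3 kcal/mol.

For this class the count runs over 313 pairs, which draw on 264 reactions: a reaction energy shifts by 0.5 kcal/mol in the median, a difference by 0.2 kcal/mol (sizes only); eight in ten differences change by 0.5 kcal/mol at most; a lower member can be named in the gas phase in 232 pairs: in the conductor-like model of toluene the same member is lower in 225, the other in none, and the call is too close in 7; that count includes this pair.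

Given a further pair from this class, no correction is applied: the difference in the gas phase is taken over in the conductor-like model of toluene, and eight times out of ten that misses by 0.5 kcal/mol or less; in 225 of the 232 ranked pairs the lower member stays the same; single reaction energies are shifted at least twice as much, 0.5 kcal/mol against 0.2 kcal/mol in the median; the 0.5 kcal/mol reflects how the differences scatter, not how accurate the continuum model is.

This pair's own difference changes by 0.3 kcal/mol between the two settings, within the rule's 0.5 kcal/mol; and a ranking is possible in the gas phase (the 4-methylphenyl member lower) but not in the conductor-like model of toluene.

How often such an estimate holds was counted on some computed cases of the class; for further cases it may hold less often.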